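For the step `CCC(=O)[N-:3][N+:5](C)=[CH2:2].c1csc([C:6]#[CH:4])c1>>CCC(=O)[N:3]1[N:5](C)[CH2:2][C:6](c2cccs2)=[CH:4]1`, which bonds change between which atoms, how high is its barrier, and what margin belongs on a further step of the same class?

In the first reactant, the nitrogen N3 carries the formal negative charge and a propanoyl group, whose carbonyl carbon is bonded directly to it. Its neighbour N5 carries the formal positive charge and a methyl group, and it is double-bonded to C2, a methylene end with two hydrogens. In the second reactant, the triple bond C6-C4 ends at C4, which bears one hydrogen, while C6 bears a thiophene ring, attached through a ring carbon next to sulfur. As drawn, from left to right, this step is a 1,3-dipolar cycloaddition of an azomethine imine to an alkyne.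

The reacting ends are C2 and N3 of the first molecule, with N5 between them, and C6 and C4 of the second. Two bonds form: C2-C6 joins the methylene end to the alkyne carbon that bears the thiophene ring, and N3-C4 joins the acylated nitrogen to the alkyne carbon that bears hydrogen. C2-N5 drops to a single bond. C6-C4 goes from a triple bond to a double bond. The product contains a new five-membered ring with two adjacent nitrogens and one carbon-carbon double bond, and neither nitrogen carries a formal charge any more. C2 now bears N5, C6 and its two hydrogens; C4 bears N3, C6 and its one hydrogen.

Measured from the separated molecules, the two barriers share one level, B3LYP-D3(BJ)/def2-SVP, which also gave geometries and harmonic frequencies; each gas counts as ideal, 1 atm, 298.15 K; in this class two molecules meet at the saddle point. The Gibbs free energy of activation is the electronic barrier plus the changes in zero-point energy and thermal enthalpy, plus the entropy term, which is minus the temperature times the change in entropy. The electronic barrier of this step, 7.9 kcal/mol, becomes 20.9 kcal/mol in free energy: the correction amounts to +13.0 kcal/mol. +12.2 kcal/mol is the entropy term by itself: where two molecules moved and turned freely, one unit does so at the saddle point, and the rest has become vibration. In the 65 steps counted for this class the median correction is +13.2 kcal/mol, four in five from +11.8 kcal/mol to +15.0 kcal/mol; this step's correction lies inside that range. With only the electronic barrier of a further step in hand: add 13.2 kcal/mol, keep 1.8 kcal/mol as margin; at least four of five counted steps lay inside. For this step the sum is 21.1 kcal/mol, the computed barrier 20.9 kcal/mol: a gap of 0.2 kcal/mol, inside the margin.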